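Look at `OC[C@H:6]1CC[O:9][CH2:2]1>>OC[CH2:6]CC[O+:9]=[CH-:2]` and read off what sits at its reacting atoms: C6 carries a hydroxymethyl group, and C2 next to it carries the ring oxygen O9. The steps of one class all share one pattern of changing bonds between the same elements; in this step a carbon-hydrogen bond forms, a carbon-carbon bond breaks, a carbon-hydrogen bond breaks and a carbon-oxygen single bond becomes a double bond; the members are steps that start from one molecule, taken from two public data sets and computed anew. The class takes in which changing bonds share an atom and leaves out all else in a structure; in size the members go up to 10 non-hydrogen atoms.

What is the reactant? It is a saturated five-membered ring of four carbons and one oxygen, a tetrahydrofuran with the hydroxymethyl group on the ring carbon C6. As drawn, C6 is a stereocentre, and its four neighbours are one hydrogen, the hydroxymethyl group, a ring methylene and C2. C2 is the ring methylene between C6 and O9, and H2 is one of its two hydrogens. Which bonds change, then? You break C6-C2, and that opens the ring. You also break C2-H2 and form C6-H2: H2 changes carbon, from C2 to C6. O9-C2 rises to a double bond. And the reacting atoms at the saddle point? There C6, C2 and H2 form a three-membered ring, and O9 lies outside it. What do you have in the product? It is an open chain with the hydroxyl group at one end and O9 doubly bonded to C2 at the other. O9 bears a formal positive charge, C2 bears a formal negative charge and one hydrogen, and C6 is a methylene with two hydrogens.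

In this class one molecule passes through the saddle point; level, geometries and harmonic frequencies: B3LYP-D3(BJ)/def2-SVP; an ideal gas, 298.15 K, 1 atm; barriers count from the minimum at the reactant end of the path. Zero-point energy, thermal enthalpy and entropy all change on the way up; the first two changes, and minus the temperature times the third, make the electronic barrier a free energy of activation. In free energy the barrier of this step reads 77.2 kcal/mol, in electronic energy 81.1 kcal/mol: they differ by the correction, -3.9 kcal/mol. In the 199 steps counted for this class the median correction is -4.2 kcal/mol, four in five from -6.1 kcal/mol to -3.2 kcal/mol; this step's correction lies inside that range. For a further step of the class: its electronic barrier less 4.2 kcal/mol, margin 1.9 kcal/mol: enough in at least four of five counted steps. Tried on this step: 81.1 kcal/mol with 4.2 kcal/mol taken off comes to 76.9 kcal/mol; the calculation gives 77.2 kcal/mol: 0.3 kcal/mol off, inside the margin.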